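`[H]/N=[CH:6]\[N:9]=[C:8](N)[NH2:1]`

On C8 of the open-chain reactant sit two amino groups, one of them N1, and next to C8 stands N9, the only atom between C8 and C6, a carbon with one hydrogen and a terminal imine group: `[H]/N=[CH:6]\[N:9]=[C:8](N)[NH2:1]>>N[C:8]#[N:9].[H]/N=[CH:6]\[NH2:1]`. In this step, as in every member of its class, a carbon-nitrogen bond forms, two carbon-nitrogen bonds break and a carbon-nitrogen double bond becomes a triple bond; the members are steps that start from one molecule, all from a public data set and recomputed here. Of a structure only the changing bonds, and which of them have an atom in common, decide on membership; 9 non-hydrogen atoms is the largest member's size. With its three nitrogens, C8 is the carbon of a guanidine unit, and its double bond runs to N9, which bears no hydrogen. C6 carries a double bond of its own to the unlabelled imine nitrogen and a single bond to N9. The amino nitrogen N1, with its two hydrogens, passes from one carbon to the other: C8-N1 breaks and the new bond N1-C6 forms. C6-N9 breaks as well, which parts the one molecule into two. C8-N9 rises to a triple bond. At the saddle point, N1, C6, N9 and C8 form a ring of four atoms. The products are cyanamide, `[N:9]#[C:8]N`, in which C8 now bears the remaining amino group and a triple bond to the terminal N9, and formamidine, `[H]/N=[CH:6]\[NH2:1]`, in which C6 now bears N1 as its amino group. Counted from the minimum at the reactant end of the path: electronic energies, gas phase, geometries from B3LYP-D3(BJ)/def2-SVP throughout. The barrier of this step: 79.1 kcal/mol at B3LYP-D3(BJ)/def2-SVP; 78.0 kcal/mol at ωB97M-V/def2-TZVP; the move, -1.1 kcal/mol. Over 36 steps of the class, computed alike, that change has a median of -2.5 kcal/mol; its middle eight tenths run from -4.3 kcal/mol to +1.8 kcal/mol: this step lies inside that span. The class moves by -2.5 kcal/mol in the median, by less than its allowance; on a single step the median may help or not; for a next step of this class computed alike, add the class's median to its barrier at B3LYP-D3(BJ)/def2-SVP and allow 4.3 kcal/mol either way for the barrier at ωB97M-V/def2-TZVP: in the class itself that held for eight of ten or more of the steps. 1.1 kcal/mol is this step's miss with nothing added, 1.4 kcal/mol its miss with the median added (79.1 kcal/mol gives 76.6 kcal/mol, against 78.0 kcal/mol at ωB97M-V/def2-TZVP); the second is within the allowance; on this step the median added makes the miss larger, not smaller. The 36 steps counted include this step.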